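Two reactions are drawn, the bromo member `CN1[CH2:3][C:5](Br)=[C:7](C)[CH2:6]1>>Cn1[cH:3][c:5](Br)[c:7](C)[cH:6]1.[H][H]` and the 4-nitrophenyl member `CN1[CH2:3][C:5](c2ccc([N+](=O)[O-])cc2)=[C:7](C)[CH2:6]1>>Cn1[cH:3][c:5](-c2ccc([N+](=O)[O-])cc2)[c:7](C)[cH:6]1.[H][H]`.

Each of the two reactions drawn here, read from left to right, is a loss of dihydrogen from a five-membered ring (a 1,4-elimination across the ring).

Both reactants share one framework, a dihydropyrrole: a five-membered ring of one nitrogen and four carbons, running from the nitrogen through C3, C5 and C7 to C6 and back to the nitrogen. The nitrogen carries a methyl group, and C7 carries another. C3 and C6 are the two ring carbons bonded to the nitrogen, and each is a methylene carbon; H3 stands on C3 and H6 on C6. C5-C7 is drawn as the one double bond of the ring. In both reactions H3-H6 forms, H3-C3 breaks and C6-H6 breaks. Within the ring, C3-C5 rises to a double bond, C7-C6 rises to a double bond, and C5-C7 drops to a single bond.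

The one group that differs stands on C5. The bromo member has a bromine atom there, and the 4-nitrophenyl member has a benzene ring bearing a nitro group opposite its point of attachment. C5 is at neither end of the three bonds to hydrogen that form or break. It stands directly next to C3, and C7 lies between it and C6. The products are dihydrogen and a pyrrole ring with its methyl groups on the nitrogen and C7 and the bromo or 4-nitrophenyl group on C5.

Each structure is the one optimised in the gas phase, with the solvent model added by a single-point calculation; a gap is called only where it is larger than 1.0 kcal/mol; the kind of energy and the level stay the same throughout: electronic energy, at B3LYP-D3(BJ)/def2-SVP; a barrier means, for both members, the height above the reactant at its lowest located minimum. In the gas phase the barrier is 47.5 kcal/mol for the bromo member and 45.3 kcal/mol for the 4-nitrophenyl member; the 4-nitrophenyl member's is the lower by 2.2 kcal/mol. The bromo member's barrier stands at 46.9 kcal/mol and the 4-nitrophenyl member's at 44.8 kcal/mol in a conductor-like polarizable continuum model of toluene; the gap is 2.1 kcal/mol, and the lower barrier is the 4-nitrophenyl member's. The barriers move by -0.6 kcal/mol for the bromo member and by -0.5 kcal/mol for the 4-nitrophenyl member between the gas phase and the conductor-like model of toluene; the gap, the 4-nitrophenyl member's barrier less the bromo member's, goes from -2.2 kcal/mol to -2.1 kcal/mol: a move of 0.1 kcal/mol. Among 245 counted pairs that 213 reactions of the class form, barriers move by 0.3 kcal/mol in the median, gaps by 0.1 kcal/mol, each taken without its sign; in eight of ten pairs the gap moves by 0.1 kcal/mol at most; counted over the 72 pairs whose gap is called in the gas phase: the same order in the conductor-like model of toluene in 64, the other order in none, too close to call in 8; the count takes in this pair too. With a further pair of the class in view, take the gap in the gas phase as the estimate of the gap in the conductor-like model of toluene, usually to within 0.1 kcal/mol; a single barrier is another matter: its median move, 0.3 kcal/mol, is at least twice the gap's, 0.1 kcal/mol; the 0.1 kcal/mol comes from the spread of the gaps' moves and says nothing of the error of the continuum model. This pair's own move of the gap, 0.1 kcal/mol, lies within the 0.1 kcal/mol that covers eight cases of ten; the 4-nitrophenyl member has the lower barrier in the gas phase and in the conductor-like model of toluene alike: the order holds.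

How often such an estimate holds was counted on some computed cases of the class; for further cases it may hold less often.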